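Which groups sit on or next to the reacting atoms? The step is drawn as `[BH3-:5][NH3+:7].C1COC(C[CH:2]=[O:8])O1>>[BH2:5][NH2:7].C1COC(C[CH2:2][OH:8])O1`.

As drawn, from left to right, this step is a transfer of two hydrogens from an amine borane to a carbonyl group.

What does each molecule on the left carry? In the amine borane `[BH3-:5][NH3+:7]`, B5 is bonded to N7. B5 carries three hydrogens, H5 among them, and a formal negative charge. N7 carries three hydrogens, H7 among them, and a formal positive charge. The second molecule, `[O:8]=[CH:2]CC1OCCO1`, is an aldehyde. C2 bears one hydrogen, a double bond to O8 and a methylene group. That methylene group links C2 to a carbon of a five-membered ring, and this ring carbon is bonded to both of the ring's two oxygen atoms.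

What stands on the right? The molecule `[BH2:5][NH2:7]` has two hydrogens on B5, two on N7 and no formal charges. The molecule `[OH:8][CH2:2]CC1OCCO1` is an alcohol, with two hydrogens on C2 and one on O8.

Which bonds are new, and which are gone? H5-C2 and H7-O8 are new; B5-H5 and H7-N7 are gone. H5 passes from boron to carbon, and H7 passes from nitrogen to oxygen. C2-O8 drops to a single bond.

All energies are electronic energies in the gas phase; the two levels differ in how the energy is computed, not in the structures: the geometries are those of B3LYP-D3(BJ)/def2-SVP; reaction energies are differences between the separate, relaxed molecules of the two sides.

For this step the calculation gives a reaction energy of -28.7 kcal/mol at M06-2X/def2-TZVP and of -26.2 kcal/mol at ωB97M-V/def2-TZVP: the reaction energy shifts by +2.5 kcal/mol.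

For this class (296 counted steps), the shift has a median of +2.3 kcal/mol, eight of ten from +2.0 kcal/mol to +2.7 kcal/mol; among those counted, this step lies inside that span.

On a further step of the class, add 2.3 kcal/mol to the value at M06-2X/def2-TZVP, and the result estimates that step's reaction energy at ωB97M-V/def2-TZVP, usually to within 0.4 kcal/mol, as far as that span reaches from the median; what the margin covers is the shift's spread among the counted steps, not the error of either level.

Applied to this step, the rule turns -28.7 kcal/mol into -26.4 kcal/mol (plus 2.3 kcal/mol); at ωB97M-V/def2-TZVP the calculation gives -26.2 kcal/mol; the two values lie 0.2 kcal/mol apart, inside the margin.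

How often such an estimate holds was counted on some computed cases of the class; for further cases it may hold less often.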